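Which groups sit on the reacting atoms, and which sit next to them? The drawing comes before anything else: `O=C(C(F)(F)F)[C:4]#[N+:5][S-:8].C1C[C:1](=[O:3])C1>>O=C(C(F)(F)F)[C:4]1=[N:5][S:8][C:1]2(CCC2)[O:3]1`. On the left, C4 carries a carbonyl group that bears a trifluoromethyl group. C4 is joined to N5, and N5 to S8, at the end of the chain. N5 has the positive formal charge and S8 the negative one. In the partner, C1 and O3 form the carbonyl group of a four-membered carbon ring, and C1 has a methylene group on either side.

What must change between the two sides? C4-O3 forms and S8-C1 forms. O3-C1 drops to a single bond, and C4-N5 drops from a triple to a double bond. The product ring has five members: C4, N5, S8, C1 and O3. C1 belongs both to this new ring and to the four-membered ring. As drawn, from left to right, this step is a 1,3-dipolar cycloaddition of a nitrile sulfide to a carbonyl group.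

A sceptic asks next where the structures come from. The saddle point and the minima on both sides were optimised at B3LYP-D3(BJ)/def2-SVP, and every other level here is a single point on those geometries. Unless the sentence names something else, read every energy as electronic energy at B3LYP-D3(BJ)/def2-SVP in the gas phase and every barrier as measured from the separated molecules. What has to be known before one barrier is quoted? How far does it differ at B3LYP-D3(BJ)/6-31G(d)? What does ωB97X-D/def2-SVP do to it, and what does ωB97X-D/def2-TZVP do?

Take the shifts one at a time. For the change of basis set, going from B3LYP-D3(BJ)/def2-SVP to B3LYP-D3(BJ)/6-31G(d)//B3LYP-D3(BJ)/def2-SVP, in electronic energy in the gas phase, moves the barrier, counted from the separated molecules, by 0.2 kcal/mol: the two values count as about the same. Turning to the other functional, going from B3LYP-D3(BJ)/def2-SVP to ωB97X-D/def2-SVP//B3LYP-D3(BJ)/def2-SVP, in electronic energy in the gas phase, raises the barrier, counted from the separated molecules, by 2.6 kcal/mol. For the last of the levels, going from B3LYP-D3(BJ)/def2-SVP to ωB97X-D/def2-TZVP//B3LYP-D3(BJ)/def2-SVP, in electronic energy in the gas phase, raises the barrier, counted from the separated molecules, by 6.4 kcal/mol.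

And the barriers themselves, in the same order? With the saddle point and the minima on both sides kept as optimised at B3LYP-D3(BJ)/def2-SVP, the barrier in electronic energy above the separated molecules in the gas phase comes to 5.8 kcal/mol at B3LYP-D3(BJ)/def2-SVP, 5.6 kcal/mol at B3LYP-D3(BJ)/6-31G(d), 8.4 kcal/mol at ωB97X-D/def2-SVP and 12.2 kcal/mol at ωB97X-D/def2-TZVP.

One question is still open: what energy separates the two sides of the drawn step? The calculation gives a -31.9 kcal/mol reaction energy in electronic energy between the separate, relaxed molecules of the two sides at B3LYP-D3(BJ)/def2-SVP in the gas phase. Next in line stands a -33.2 kcal/mol reaction energy in electronic energy between the separate, relaxed molecules of the two sides at B3LYP-D3(BJ)/6-31G(d)//B3LYP-D3(BJ)/def2-SVP in the gas phase. The third entry is a -38.5 kcal/mol reaction energy in electronic energy between the separate, relaxed molecules of the two sides at ωB97X-D/def2-SVP//B3LYP-D3(BJ)/def2-SVP in the gas phase. The fourth is a -36.4 kcal/mol reaction energy in electronic energy between the separate, relaxed molecules of the two sides at ωB97X-D/def2-TZVP//B3LYP-D3(BJ)/def2-SVP in the gas phase.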